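`COC(=O)[c:3]1[n:10][n:5][cH:1][n:11][n:4]1.CCOC(=O)[C:9]#[CH:6]`

Which bonds have to be made and which broken to join C3 and C1 of one molecule to C9 and C6 of the other in `COC(=O)[c:3]1[n:10][n:5][cH:1][n:11][n:4]1.CCOC(=O)[C:9]#[CH:6]>>CCOC(=O)[C:9]1=[CH:6][C@@H:1]2[N:5]=[N:10][C@@:3]1(C(=O)OC)[N:4]=[N:11]2`?

As drawn, from left to right, this step is a Diels-Alder reaction of an azine with an alkyne.

What are the two molecules on the left? The azine, `COC(=O)[c:3]1[n:10][n:5][cH:1][n:11][n:4]1`, is a six-membered ring of four nitrogen atoms and two carbon atoms, with C1 and C3 standing opposite each other. The alkyne, `[CH:6]#[C:9]C(=O)OCC`, has its triple bond between C9 and C6.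

What sits at the four reacting carbons? C3 carries a methyl ester group and C1 a hydrogen. C9 carries an ethyl ester group and C6 a hydrogen.

What stands on the right? It is one molecule, `CCOC(=O)[C:9]1=[CH:6][C@H:1]2[N:11]=[N:4][C@:3]1(C(=O)OC)[N:10]=[N:5]2`, a bicycle with C1 and C3 as its bridgeheads and three bridges of two atoms each: C6 and C9, N5 and N10, N4 and N11.

Which bonds are new? C3-C9 forms and joins the two ester-bearing carbons. C1-C6 forms and joins the two hydrogen-bearing carbons.

Which bonds are gone? No link between two atoms is lost as drawn, and the change elsewhere is one of bond order. C9-C6 drops from a triple to a double bond. C3-N4, C3-N10, C1-N5 and C1-N11 each drop to a single bond. N4-N11 and N10-N5 each rise to a double bond.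

Both reaction energies are taken between the separate, relaxed molecules of the two sides, the reactant side's energy being taken off the product side's; the class is one in which two molecules become one; energies, geometries and harmonic frequencies alike come from B3LYP-D3(BJ)/def2-SVP, gas phase.

This step's reaction energy is -49.1 kcal/mol in electronic energy and -46.0 kcal/mol with zero-point energy: a correction of +3.1 kcal/mol.

Joining two molecules into one turns part of their free motion into vibrations; each vibration holds zero-point energy even at absolute zero, and the product side carries more of that energy: the surplus is the correction.

Taking every class together, over 30,156 computed steps in which two molecules become one, none larger than 28 non-hydrogen atoms, the corrections have their median at +4.5 kcal/mol; +3.4 kcal/mol to +5.6 kcal/mol holds four in five; without a class to go by, the rule by the count of molecules gives the estimate: the electronic reaction energy plus 4.5 kcal/mol, with a margin of 1.1 kcal/mol. That margin comes from the classes counted, most of them cycloadditions, and holds less often outside them.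

Among 182 counted steps of this class the median correction is +3.5 kcal/mol; +3.0 kcal/mol to +3.9 kcal/mol holds four in five; this step's own correction lies inside that range.

The class's own rule puts the reaction energy with zero-point energy of a further step of the class at its electronic reaction energy plus 3.5 kcal/mol, margin 0.5 kcal/mol, and at least four in five of the counted corrections lie that near the median; what the margin covers is the correction's spread, not the error of a reaction energy.

The rule by the count of molecules, worked on this step, gives -44.6 kcal/mol where the calculation has -46.0 kcal/mol: 1.4 kcal/mol apart, outside that rule's margin of 1.1 kcal/mol.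

The class's rule, worked likewise: -49.1 kcal/mol plus 3.5 kcal/mol gives -45.6 kcal/mol, and that lies 0.4 kcal/mol from the computed -46.0 kcal/mol, inside the class's margin of 0.5 kcal/mol; on this step the class's rule is the closer of the two.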